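The bonds to make and break stand in the drawn step `C[C:7]1(C)[N:6]=[N:8][C:9](CCC#N)(CCC#N)[S:3]1>>C[C:7](C)=[S+:3][C-:9](CCC#N)CCC#N.[N:6]#[N:8]`: C7-N6 and N8-C9 break, and every pair of atoms bonded on the product side is already bonded on the reactant side. As drawn, from left to right, this step is a loss of dinitrogen from a 2,5-dihydro-1,3,4-thiadiazole to a reactive thiocarbonyl ylide, which goes on to a thiirane in the Barton-Kellogg olefination. The reactant `C[C:7]1(C)[N:6]=[N:8][C:9](CCC#N)(CCC#N)[S:3]1` is a five-membered ring of one sulfur atom, two nitrogen atoms and two carbon atoms, and it carries no formal charges. Its sulfur atom, S3, is bonded to both ring carbons, C7 and C9, and the N6-N8 double bond bridges those two carbons from the other side. C7 carries two methyl groups. C9 carries two identical chains, each made of two methylene groups and ending in a cyano group. Each of C7 and C9 has four neighbours in the reactant, and neither bears a hydrogen atom. Breaking C7-N6 and N8-C9 sets N6 and N8 apart as a separate molecule, dinitrogen `N#N`, in which these two atoms share a triple bond and have no carbon neighbour. The other product, `C[C:7](C)=[S+:3][C-:9](CCC#N)CCC#N`, is open-chain, with C7, S3 and C9 in a row at its core. C7-S3 rises to a double bond, and the neighbours of C7 are now its two methyl groups and S3. S3 carries a formal positive charge. C9, with S3 and its two chains as its three neighbours, carries a formal negative charge. The two charges cancel, and the ylide as drawn is neutral overall. Both levels are run on one set of geometries, from B3LYP-D3(BJ)/def2-SVP; reaction energies are differences between the separate, relaxed molecules of the two sides; the energies are electronic, in the gas phase. The reaction energy of this step is 10.6 kcal/mol at M06-2X/def2-TZVP, 14.1 kcal/mol at ωB97M-V/def2-TZVP; the shift is +3.5 kcal/mol. Among the 31 steps counted for this class, the shift has a median of +3.5 kcal/mol, eight of ten from +2.2 kcal/mol to +4.1 kcal/mol; this step, one of those counted, lies inside that span. For a further step of this class, its reaction energy at M06-2X/def2-TZVP plus 3.5 kcal/mol stands for the one at ωB97M-V/def2-TZVP; 1.3 kcal/mol is the margin, that span's farthest reach from its median; it is the shift's spread that the margin measures: how near either level comes to the true value is another matter. On this step 10.6 kcal/mol plus 3.5 kcal/mol gives 14.1 kcal/mol, which is the value computed at ωB97M-V/def2-TZVP to the tenth.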